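In `C/[N+:2]([CH2-:3])=[CH:6]/C#N.C[C:1]#[CH:8]>>C[N:2]1[CH2:3][C:1](C)=[CH:8][C@@H:6]1C#N` two bonds have to be made, C6-C8 and C3-C1, and no bond breaks outright. The step drawn here, read from left to right, is a 1,3-dipolar cycloaddition of an azomethine ylide to an alkyne. The ylide `[CH2-:3]/[N+:2](C)=[CH:6]\C#N` has a formal plus charge on N2, which also bears a methyl group, and a formal minus charge on the methylene end C3. N2 is double-bonded to C6, which bears one hydrogen and a cyano group. In the alkyne `[CH:8]#[C:1]C`, C1 bears a methyl group and the terminal carbon C8 bears one hydrogen. C3 bonds to C1, and C6 bonds to C8. The product `C[C:1]1=[CH:8][C@H:6](C#N)[N:2](C)[CH2:3]1` is an uncharged five-membered ring of N2, C3, C1, C8 and C6. C8-C1, a triple bond in the alkyne, is a double bond in the ring, the nitrogen-carbon bond at C6 is now single, and C6 is a stereocentre. Counted from the separated molecules: electronic energies, gas phase, geometries from B3LYP-D3(BJ)/def2-SVP throughout. This step's barrier is 10.4 kcal/mol at B3LYP/def2-SVP and 3.4 kcal/mol at B3LYP-D3(BJ)/def2-SVP: it moves by -7.0 kcal/mol. In its class the 209 steps computed alike have a median move of -8.3 kcal/mol; eight of ten are found in the span from -10.0 kcal/mol to -6.9 kcal/mol: this step lies inside that span. The class's median added to the barrier at B3LYP/def2-SVP estimates the barrier at B3LYP-D3(BJ)/def2-SVP for a next step computed alike, 1.7 kcal/mol being the allowance: no fewer than eight of ten counted steps lay within the allowance. With nothing added this step's barriers at B3LYP/def2-SVP and at B3LYP-D3(BJ)/def2-SVP lie 7.0 kcal/mol apart; the sum comes to 2.1 kcal/mol with the median, 1.3 kcal/mol away: within the allowance. This step belongs to the 209 steps counted.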